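`CC[C:6](C)=[N+:1]=[N-:3].C1[CH:9]=[CH:8]1`

Two bonds have to be made: C6-C9 forms and N3-C8 forms. No bond is marked as broken, yet C9-C8, drawn double in the small ring, drops to a single bond, as does C6-N1. The partners are `CC[C:6](C)=[N+:1]=[N-:3]`, where C6 carries an ethyl and a methyl group and N3 is the terminal nitrogen, and `C1[CH:9]=[CH:8]1`, a ring of three carbons. The whole step is `CC[C:6](C)=[N+:1]=[N-:3].C1[CH:9]=[CH:8]1>>CC[C@:6]1(C)[N:1]=[N:3][C@H:8]2C[C@@H:9]12`. In the product `CC[C@:6]1(C)[N:1]=[N:3][C@H:8]2C[C@H:9]21` C6, N1, N3, C8 and C9 are linked in a new ring that shares the C8-C9 edge with the three-membered one. At the saddle point the reacting atoms form a ring of five atoms.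

What has to be known before any barrier is quoted? Where the structures come from, and what kind of energy is meant. The saddle point and the minima on both sides were optimised at B3LYP-D3(BJ)/def2-SVP in the gas phase; every other level is a single point on those structures. As for the convention, unless something else is named, an energy here is an electronic energy at B3LYP-D3(BJ)/def2-SVP in the gas phase, and a barrier is counted from the separated molecules.

How much does the number depend on the level named beside it? Take the levels one by one, beginning with the same functional and another basis set. On that change, going from B3LYP-D3(BJ)/def2-SVP to B3LYP-D3(BJ)/def2-TZVP//B3LYP-D3(BJ)/def2-SVP, in electronic energy in the gas phase, raises the barrier, counted from the separated molecules, by 2.1 kcal/mol. What happens with another functional and its split-valence basis? Here going from B3LYP-D3(BJ)/def2-SVP to M06-2X/6-31G(d)//B3LYP-D3(BJ)/def2-SVP, in electronic energy in the gas phase, raises the barrier, counted from the separated molecules, by 1.6 kcal/mol. And with diffuse functions and a triple split? The answer is that going from B3LYP-D3(BJ)/def2-SVP to M06-2X/6-311+G(d,p)//B3LYP-D3(BJ)/def2-SVP, in electronic energy in the gas phase, raises the barrier, counted from the separated molecules, by 2.1 kcal/mol. With the basis set of the second entry, going from B3LYP-D3(BJ)/def2-SVP to M06-2X/def2-TZVP//B3LYP-D3(BJ)/def2-SVP, in electronic energy in the gas phase, raises the barrier, counted from the separated molecules, by 4.0 kcal/mol. One level remains, and going from B3LYP-D3(BJ)/def2-SVP to ωB97X-D/def2-TZVP//B3LYP-D3(BJ)/def2-SVP, in electronic energy in the gas phase, raises the barrier, counted from the separated molecules, by 4.6 kcal/mol.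

How high, then, is the barrier itself at each of these levels? The sceptic wants all values side by side, each with its name attached: with the saddle point and the minima on both sides kept as optimised at B3LYP-D3(BJ)/def2-SVP, the barrier in electronic energy above the separated molecules in the gas phase comes to 2.9 kcal/mol at B3LYP-D3(BJ)/def2-SVP, 4.9 kcal/mol at B3LYP-D3(BJ)/def2-TZVP, 4.9 kcal/mol at M06-2X/6-311+G(d,p), 4.4 kcal/mol at M06-2X/6-31G(d), 6.9 kcal/mol at M06-2X/def2-TZVP and 7.4 kcal/mol at ωB97X-D/def2-TZVP.

What does the step give back once both bonds are closed? At the level of the geometries the calculation finds a -62.4 kcal/mol reaction energy in electronic energy between the separate, relaxed molecules of the two sides at B3LYP-D3(BJ)/def2-SVP in the gas phase. The single point with the other basis set yields a -58.6 kcal/mol reaction energy in electronic energy between the separate, relaxed molecules of the two sides at B3LYP-D3(BJ)/def2-TZVP//B3LYP-D3(BJ)/def2-SVP in the gas phase. Next come a -71.0 kcal/mol reaction energy in electronic energy between the separate, relaxed molecules of the two sides at M06-2X/6-31G(d)//B3LYP-D3(BJ)/def2-SVP in the gas phase and a -67.8 kcal/mol reaction energy in electronic energy between the separate, relaxed molecules of the two sides at M06-2X/6-311+G(d,p)//B3LYP-D3(BJ)/def2-SVP in the gas phase. The remaining two entries are a -64.6 kcal/mol reaction energy in electronic energy between the separate, relaxed molecules of the two sides at M06-2X/def2-TZVP//B3LYP-D3(BJ)/def2-SVP in the gas phase and a -66.5 kcal/mol reaction energy in electronic energy between the separate, relaxed molecules of the two sides at ωB97X-D/def2-TZVP//B3LYP-D3(BJ)/def2-SVP in the gas phase.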